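`C/[N:8]=[N+:2](\C)[N-:9]C(=O)C(F)(F)F.Br[C:6]#[CH:3]>>C[N:8]1[N:2](C)[N:9](C(=O)C(F)(F)F)[C:6](Br)=[CH:3]1`

`C/[N:8]=[N+:2](\C)[N-:9]c1cccc(F)c1.Br[C:6]#[CH:3]>>C[N:8]1[N:2](C)[N:9](c2cccc(F)c2)[C:6](Br)=[CH:3]1`

The pair shown is made of two reactions of a single class: each time, from left to right as drawn, a 1,3-dipolar cycloaddition of an azimine to an alkyne.

The single change between the two structures is the group on N9: a trifluoroacetyl group in the trifluoroacetyl member, a 3-fluorophenyl group in the 3-fluorophenyl member. On the left-hand side of each reaction stand two separate molecules. One is the azimine, an open chain of three nitrogen atoms, N8, N2 and N9, with a methyl group on N8 and another on N2; N8 and N2 are joined by a double bond, N2 has a formal positive charge and N9 a formal negative charge. The other is the alkyne, whose C3 and C6 are joined by a triple bond, with hydrogen on C3 and bromine on C6. On the right-hand side stands one molecule, a ring of five atoms in the sequence N8, N2, N9, C6, C3, with no formal charges. It has two bonds that the left-hand side lacks, N8-C3 and N9-C6, and these close the ring. N8-N2 drops to a single bond, and C3-C6, triple on the left-hand side, is a double bond in the ring. No bond is lost. The changed group sits directly on N9 on both sides, and N9 is an atom whose bonds change: on the left-hand side it is the charged end of the chain, on the right-hand side a ring atom bonded to C6. In the trifluoroacetyl member the carbonyl carbon is the atom attached to N9; in the 3-fluorophenyl member it is a carbon of the benzene ring, with the fluorine at the meta position.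

Neither kind of energy has structures of its own: structures and harmonic frequencies are those of B3LYP-D3(BJ)/def2-SVP; which member has the lower, that is the more negative, reaction energy is said only for differences above 1.0 kcal/mol; a reaction energy is, for both members, the difference between the separate, relaxed molecules of the two sides, left-hand side subtracted from right-hand side; neither the level nor the medium changes: each number is a reaction energy at B3LYP-D3(BJ)/def2-SVP in the gas phase; zero-point correction means adding, for each molecule, the energy that its harmonic vibrations keep at absolute zero.

The trifluoroacetyl member has a reaction energy of -65.5 kcal/mol in electronic energy, the 3-fluorophenyl member one of -58.8 kcal/mol; the trifluoroacetyl member's reaction energy is the lower of the two, by 6.7 kcal/mol.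

The trifluoroacetyl member's reaction energy in the zero-point-corrected energy amounts to -61.6 kcal/mol, the 3-fluorophenyl member's to -55.3 kcal/mol: the trifluoroacetyl member is lower in reaction energy by 6.3 kcal/mol.

The difference, the 3-fluorophenyl member's reaction energy less the trifluoroacetyl member's, is itself a reaction energy: that of a formal exchange, the 3-fluorophenyl member's reaction run forwards and the trifluoroacetyl member's run backwards.

On going from electronic energy to the zero-point-corrected energy the reaction energy of the trifluoroacetyl member shifts by +3.9 kcal/mol, the one of the 3-fluorophenyl member by +3.5 kcal/mol; that takes the difference from +6.7 kcal/mol to +6.3 kcal/mol: a change of 0.4 kcal/mol.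

In this class, where 590 pairs of 390 reactions are counted, one reaction energy shifts by 4.0 kcal/mol and a pair's difference by 0.2 kcal/mol (median sizes); in eight pairs out of ten the difference changes by 0.4 kcal/mol at most; a lower member can be named in electronic energy in 463 pairs: in the zero-point-corrected energy the same member is lower in 447, the other in none, and the call is too close in 16; this pair is one of the pairs counted for the class.

For one more pair from the class, the difference in electronic energy serves as the estimate in the zero-point-corrected energy, to within 0.4 kcal/mol eight times out of ten; in 447 of the 463 ranked pairs the lower member stays the same; single reaction energies are shifted at least twice as much, 4.0 kcal/mol against 0.2 kcal/mol in the median; what is measured is the change of the kind of energy, not the error of the harmonic treatment.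

The rule, applied to this pair, misses by 0.4 kcal/mol, within the 0.4 kcal/mol allowed; in electronic energy as in the zero-point-corrected energy, the lower reaction energy belongs to the trifluoroacetyl member.

How often such an estimate holds was counted on some computed cases of the class; for further cases it may hold less often.

With the geometries unchanged, a better level, ωB97M-V/def2-TZVP, gives electronic reaction energies of -62.8 kcal/mol for the trifluoroacetyl member and -60.4 kcal/mol for the 3-fluorophenyl member.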